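Student: Which bonds change when this beta-lactam comes apart, and what sits on the atoms involved?

Tutor: Take the labelled structures as drawn, the reactant on the left and the two products on the right: `C[N:4]1[C:5](=O)[CH2:7][C@@H:2]1c1ccncc1>>C[N:4]=[C:5]=O.c1cc([CH:2]=[CH2:7])ccn1`. As drawn, from left to right, this step is a [2+2] cycloreversion of a beta-lactam to an alkene and an isocyanate. Going round the four-membered ring of the reactant you meet N4, C5, C7 and C2, and C2 is bonded back to N4. N4 carries a methyl group and has no hydrogen. C5 is the carbonyl carbon, bonded to N4 on one side and to C7 on the other, and with N4 it makes up the amide link of the lactam. C7 is a plain methylene, with two hydrogens and no other substituent. C2 carries one hydrogen and a pyridine ring, joined through the ring carbon opposite the pyridine nitrogen, and C2 is a stereocentre.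

Now to the bonds. Two ring bonds break, C7-C5 and C2-N4, and these lie opposite each other in the ring. C7-C2 rises to a double bond, and N4-C5 rises to a double bond. The ring is gone and two molecules stand in its place. In the isocyanate `C[N:4]=[C:5]=O`, C5 bears double bonds to both N4 and oxygen, and the methyl group stays on N4. In the alkene `[CH2:7]=[CH:2]c1ccncc1`, C7 is a terminal methylene, and C2 keeps its hydrogen and its pyridine ring and is no longer a stereocentre.

Electronic energies in the gas phase, barriers from the reactant at its lowest located minimum; both levels on geometries from B3LYP-D3(BJ)/def2-SVP. At B3LYP-D3(BJ)/def2-SVP this step's barrier is 51.1 kcal/mol, at B3LYP-D3(BJ)/def2-TZVP 46.4 kcal/mol: a move by -4.7 kcal/mol. The class's own record, 42 steps computed alike: a median move of -4.8 kcal/mol, eight of ten from -5.2 kcal/mol to -4.2 kcal/mol: this step lies inside that span. A next step of this class computed alike: its barrier at B3LYP-D3(BJ)/def2-SVP plus the class's median, give or take 0.6 kcal/mol, is what to expect at B3LYP-D3(BJ)/def2-TZVP: it held in eight of ten or more of these steps. Tried on this step: 46.3 kcal/mol expected, 46.4 kcal/mol found at B3LYP-D3(BJ)/def2-TZVP: off by 0.1 kcal/mol, inside the allowance.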